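Which bonds have to change in `FC(F)(F)[C:6]1=[CH:7][C@H:4](c2ncco2)[O:9]1>>FC(F)(F)[C:6](/[CH:7]=[CH:4]/c1ncco1)=[O:9]`? One bond breaks, O9-C4. O9-C6 rises to a double bond, C7-C4 rises to a double bond, and C6-C7 drops to a single bond. The trifluoromethyl group stands on C6 and the five-membered ring on C4, and C4 carries one hydrogen. The four-membered ring of the reactant is open in the product.

As drawn, from left to right, this step is a four-electron ring opening of a 2H-oxete.

What has to be known before anyone can speak of the barrier of this step? There is one saddle point between these two structures, yet a sceptic asks several things of any number quoted for it. How high is that saddle point? What kind of energy is meant? From which starting point is it counted? And where does the step end up? Any answer needs its terms named first: what follows is electronic energy at ωB97M-V/def2-TZVP on geometries from B3LYP-D3(BJ)/def2-SVP in the gas phase wherever nothing else is named, with each barrier counted from the reactant at its lowest located minimum.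

The step faces a barrier of 22.2 kcal/mol in electronic energy above the reactant at its lowest located minimum at ωB97M-V/def2-TZVP//B3LYP-D3(BJ)/def2-SVP in the gas phase.

That figure leaves the vibrations of the molecule out of account. What happens once they enter, starting from the zero-point energy? The reactant and saddle point then stand apart by a barrier of 20.7 kcal/mol in electronic energy with zero-point energy above the reactant at its lowest located minimum at ωB97M-V/def2-TZVP//B3LYP-D3(BJ)/def2-SVP in the gas phase. And the enthalpy? The calculation places the step at a barrier of 20.7 kcal/mol in enthalpy above the reactant at its lowest located minimum at ωB97M-V/def2-TZVP//B3LYP-D3(BJ)/def2-SVP in the gas phase.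

The next quantity is the one that enters a rate expression: the reversible work of taking a mole of reactant to the transition state at fixed temperature and pressure. What is its value here? The step has a barrier of 21.0 kcal/mol in free energy (harmonic, 1 atm) above the reactant at its lowest located minimum at ωB97M-V/def2-TZVP//B3LYP-D3(BJ)/def2-SVP in the gas phase. What becomes of this number when the low modes are treated differently? The computed step shows a barrier of 20.8 kcal/mol in free energy (low modes after Grimme, 1 atm) above the reactant at its lowest located minimum at ωB97M-V/def2-TZVP//B3LYP-D3(BJ)/def2-SVP in the gas phase.

Then the standard state has to be asked about. With harmonic modes, the step shows a barrier of 21.0 kcal/mol in free energy (harmonic, 1 M) above the reactant at its lowest located minimum at ωB97M-V/def2-TZVP//B3LYP-D3(BJ)/def2-SVP in the gas phase. With the treatment of the low modes, it shows a barrier of 20.8 kcal/mol in free energy (low modes after Grimme, 1 M) above the reactant at its lowest located minimum at ωB97M-V/def2-TZVP//B3LYP-D3(BJ)/def2-SVP in the gas phase.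

And what do the geometries' own energies say about this correction? There, going from electronic energy to free energy (low modes after Grimme, 1 M) at B3LYP-D3(BJ)/def2-SVP in the gas phase lowers the barrier, counted from the reactant at its lowest located minimum, by 1.4 kcal/mol.

Where does the step lead, once the saddle point is passed? The step has a reaction energy in electronic energy between the minima at the two ends of the path at ωB97M-V/def2-TZVP//B3LYP-D3(BJ)/def2-SVP in the gas phase that comes to -29.4 kcal/mol. The path also shows a reaction energy in electronic energy between the minima at the two ends of the path at B3LYP-D3(BJ)/def2-SVP in the gas phase that comes to -35.6 kcal/mol.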